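`CS/[CH:2]=[CH:8]/[CH:3]=[CH2:9].CCOC(=O)[C:1]#[CH:5]`

The reacting atoms can be read off the drawing directly. The methylthio group sits on C2, one end of the diene chain C2, C8, C3, C9, and the other end, C9, is a methylene end. The ethyl ester sits on C1 of the alkyne, and C5 carries a hydrogen. The reaction as drawn is `CS/[CH:2]=[CH:8]/[CH:3]=[CH2:9].CCOC(=O)[C:1]#[CH:5]>>CCOC(=O)[C:1]1=[CH:5][C@@H:2](SC)[CH:8]=[CH:3][CH2:9]1`.

The step drawn here, read from left to right, is a Diels-Alder reaction with an alkyne as the dienophile. Turning an acyl group about its bond to the alkyne carbon can give more than one saddle point, and only one of them is given here, so its barrier is not shown to be the lowest; in a check of twelve reactions of ester and ketone alkynes (b3lyp-d3bj with def2-svp, three starts each, one group turned) two or three were found, the next about as high as the lowest on ten.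

Read from the structures, C9-C1 and C2-C5 are the two new bonds, and they close a ring of six atoms that bears the methylthio group on C2 and the ester on C1. C9-C3 drops to a single bond, C8-C2 drops to a single bond, and C3-C8 rises to a double bond. C1-C5 is drawn triple on the left and double on the right.

From these structures one would expect the methylthio group to push electrons into the diene and the ester to lower the empty orbital of the alkyne. The forecaster reasoned that the two partners should be well matched. The forecaster argued that the pairing drawn here would be the mismatched one, since the largest frontier coefficients should lie on C9 and C5. It reasoned that this pairing would give up part of the stabilisation. The forecaster assumed that the barrier should also include the cost of bringing the diene into its cisoid shape. For the reaction energy, the forecaster reasoned that two pi bonds would become two sigma bonds and that two carbon-carbon double bonds would remain. It judged that the lost conjugation between thioether and diene should cost only a little, so that the step would be strongly downhill in electronic energy.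

At the saddle point the reacting atoms form a ring of six atoms. For the climb to that point, unless something else is named, an energy here is an electronic energy at ωB97M-V/def2-TZVP on geometries from B3LYP-D3(BJ)/def2-SVP in the gas phase and a barrier is counted from the separated molecules. The calculation places the saddle point at a 17.3 kcal/mol barrier at ωB97M-V/def2-TZVP//B3LYP-D3(BJ)/def2-SVP in the gas phase, in electronic energy, above the separated molecules. The blind forecast of 21.0 kcal/mol for the barrier in electronic energy above the separated molecules at ωB97M-V/def2-TZVP//B3LYP-D3(BJ)/def2-SVP in the gas phase turned out 3.7 kcal/mol too high.

The kind of energy comes next. Counting zero-point energy gives an 18.7 kcal/mol barrier at ωB97M-V/def2-TZVP//B3LYP-D3(BJ)/def2-SVP in the gas phase, in electronic energy with zero-point energy, above the separated molecules. The enthalpy of activation is the heat taken up at constant pressure in passing from the reactants to the saddle point, with zero-point energy and thermal motion included. Enthalpy gives a 17.9 kcal/mol barrier at ωB97M-V/def2-TZVP//B3LYP-D3(BJ)/def2-SVP in the gas phase, in enthalpy, above the separated molecules. Harmonic free energy gives a 32.2 kcal/mol barrier at ωB97M-V/def2-TZVP//B3LYP-D3(BJ)/def2-SVP in the gas phase, in free energy (harmonic, 1 atm), above the separated molecules. As a shift, the barrier, counted from the separated molecules, rises by 14.9 kcal/mol when free energy (harmonic, 1 atm) takes the place of electronic energy at B3LYP-D3(BJ)/def2-SVP in the gas phase. Treating the low modes after Grimme leads to a 33.0 kcal/mol barrier at ωB97M-V/def2-TZVP//B3LYP-D3(BJ)/def2-SVP in the gas phase, in free energy (low modes after Grimme, 1 atm), above the separated molecules. The standard state is the remaining choice. On the molar scale, the harmonic treatment yields a 30.4 kcal/mol barrier at ωB97M-V/def2-TZVP//B3LYP-D3(BJ)/def2-SVP in the gas phase, in free energy (harmonic, 1 M), above the separated molecules. The low-mode treatment on that scale yields a 31.1 kcal/mol barrier at ωB97M-V/def2-TZVP//B3LYP-D3(BJ)/def2-SVP in the gas phase, in free energy (low modes after Grimme, 1 M), above the separated molecules.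

The path ends at the product `CCOC(=O)C1=C[C@@H](SC)C=CC1`. The calculation finds a reaction energy of -65.9 kcal/mol at ωB97M-V/def2-TZVP//B3LYP-D3(BJ)/def2-SVP in the gas phase, in electronic energy, between the minima at the two ends of the path. The geometry method finds a reaction energy of -66.6 kcal/mol at B3LYP-D3(BJ)/def2-SVP in the gas phase, in electronic energy, between the minima at the two ends of the path. The separated species show a reaction energy of -71.4 kcal/mol at ωB97M-V/def2-TZVP//B3LYP-D3(BJ)/def2-SVP in the gas phase, in electronic energy, between the separate, relaxed molecules of the two sides. The blind forecast of -47.0 kcal/mol for the reaction energy in electronic energy between the separate, relaxed molecules of the two sides at ωB97M-V/def2-TZVP//B3LYP-D3(BJ)/def2-SVP in the gas phase turned out 24.4 kcal/mol too high.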